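Which bonds have to be made and which have to change order in `C/[N+:9]([CH2-:7])=[CH:4]\C#N.CS(=O)(=O)/[CH:8]=[CH:3]/C>>CS(=O)(=O)[C@H:8]1[CH2:7][N:9](C)[C@@H:4](C#N)[C@@H:3]1C`, and how far does the barrier of this step depend on the calculation behind it? As drawn, from left to right, this step is a 1,3-dipolar cycloaddition of an azomethine ylide to an alkene. C4-C3 and C7-C8 have to form, and C3-C8 and C4-N9 each drop to a single bond in the same step. No bond breaks as drawn. One molecule is the ylide. Its nitrogen, N9, bears a methyl group and a formal positive charge, and it is joined to two carbons: to C7, a methylene end with a formal negative charge, by a single bond, and to C4 by a double bond. C4 bears one hydrogen and a cyano group. The other molecule is an alkene, with its double bond between C8 and C3. C8 bears one hydrogen and a methylsulfonyl group, joined through sulfur. C3 bears one hydrogen and a methyl group. As drawn, the sulfonyl group and the methyl group stand trans across that double bond. The cyano-bearing carbon of the ylide thus bonds to the methyl-bearing carbon of the alkene, and the methylene end bonds to the sulfonyl-bearing carbon. The transition state of this step has the endo shape. New in the product is a saturated five-membered ring of one nitrogen and four carbons, in the sequence N9, C4, C3, C8, C7. Both formal charges are gone, and N9 is a neutral ring nitrogen. C3, C4 and C8 are now stereocentres. The geometries come from B3LYP-D3(BJ)/def2-SVP; the barriers, electronic energies in the gas phase, count from the complex of the two partners. The barriers here count from the complex to which the two molecules first bind: at M06-2X/def2-TZVP it lies 10.0 kcal/mol below them, and from them the barrier would read -6.5 kcal/mol, a negative number. Between M06-2X/def2-TZVP and ωB97M-V/def2-TZVP this step's barrier moves by -0.7 kcal/mol: from 3.5 kcal/mol to 2.8 kcal/mol. Eight of ten of the 308 steps of its class computed alike show a move between -0.6 kcal/mol and +0.2 kcal/mol, with a median of -0.3 kcal/mol: this step lies under the lower end of that span. A small median move, -0.3 kcal/mol: what counts on a next step of this class computed alike is the allowance, 0.5 kcal/mol around the barrier at M06-2X/def2-TZVP with the median added: it held in eight of ten or more of these steps. For this step the sum is 3.2 kcal/mol and the barrier at ωB97M-V/def2-TZVP 2.8 kcal/mol: 0.4 kcal/mol apart, within the allowance; the allowance is the longer of the span's two sides, so a step beyond the span's nearer end can still lie within the allowance; taken as it is, the barrier at M06-2X/def2-TZVP misses that at ωB97M-V/def2-TZVP by 0.7 kcal/mol; this step is one of the 308 steps counted.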